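Shown only `O=[C:1]1[CH2:7][CH2:2][N:9]1c1c(F)c(F)c(F)c(F)c1F>>O=[C:1]=[N:9]c1c(F)c(F)c(F)c(F)c1F.[CH2:7]=[CH2:2]`, one would look first at the four-membered lactam ring and at what must happen to it. The step drawn here, read from left to right, is a [2+2] cycloreversion of a beta-lactam to an alkene and an isocyanate. The ring is made of the carbonyl carbon C1, the two methylene carbons C7 and C2, and the nitrogen N9. C1 carries the carbonyl oxygen, and N9 carries a pentafluorophenyl ring. Reading the two sides against each other, C7-C1 breaks and C2-N9 breaks. C7-C2 rises to a double bond in ethylene, and N9-C1 rises to a double bond in the isocyanate. No bond joins atoms that were apart at the start.

The forecaster reasoned that breaking two strong single bonds in a four-centre geometry would be costly. The height of the barrier was expected to reflect that cost. The forecaster reasoned that the group on N9 would matter most. The forecaster thought that this electron-withdrawing ring would pull the nitrogen lone pair away from the amide carbonyl. The nitrogen should then release C2 more willingly and turn its lone pair toward C1 to build the cumulated double bond. The forecaster expected C2-N9 to stretch further than C7-C1 at the transition state. The transition state itself should be central on the path.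

The calculation starts from the two breaking bonds. In the optimised ring it has C7-C1 measuring 1.54 Å at the reactant end of the path. The path carries this bond on to C7-C1 measuring 1.91 Å at the transition state. The forecast of 2.02 Å for C7-C1 came out 0.11 Å too long, which counts as a hit. The bond to nitrogen is the other question: the computed path runs from C2-N9 measuring 1.47 Å at the reactant end of the path to C2-N9 measuring 2.29 Å at the transition state. The forecast of 2.15 Å for C2-N9 came out 0.14 Å too short, which counts as a hit.

Bonding itself comes next, and here charges are IAO charges and bond orders are Wiberg bond orders in the IAO basis. The two breaking bonds retain a bond order of 0.45 for C7-C1 at the transition state and a bond order of 0.18 for C2-N9. The other two ring bonds carry a bond order of 1.44 for C7-C2 and a bond order of 1.48 for N9-C1. C7-C1 has made 52% of its change in bond order, and C2-N9 has made 82% of its change in bond order. The two breaking bonds have made 67% of their change in bond order on average. The blind forecast that the transition state would be central does not hold: the transition state is late. On the question of sequence, along the path C2-N9 changes before C7-C1, and along the path the bonds change in one stage.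

Electron density can be followed on the atoms of the two breaking bonds. For the nitrogen the calculation assigns N9 with a charge of -0.19 e at the reactant end of the path, then N9 with a charge of -0.41 e at the transition state. Its partner in the ring shows C2 with a charge of -0.13 e at the reactant end of the path, then C2 with a charge of -0.08 e at the transition state. The carbonyl carbon has C1 with a charge of 0.43 e at the reactant end of the path, then C1 with a charge of 0.48 e at the transition state.

What remains is the energy of the step. Here unless something else is named, an energy here is an electronic energy at B3LYP-D3(BJ)/def2-SVP in the gas phase, and a barrier is counted from the reactant at its lowest located minimum. The two sides of the equation differ by a 17.7 kcal/mol reaction energy in electronic energy between the separate, relaxed molecules of the two sides at B3LYP-D3(BJ)/def2-SVP in the gas phase. The path itself has a barrier of 53.7 kcal/mol in electronic energy above the reactant at its lowest located minimum at B3LYP-D3(BJ)/def2-SVP in the gas phase. The blind forecast of 45.0 kcal/mol for the barrier in electronic energy above the reactant at its lowest located minimum at B3LYP-D3(BJ)/def2-SVP in the gas phase came out 8.7 kcal/mol too low.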